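In `o1cccc1/[CH:7]=[CH:9]/C(=O)c1cc(Cl)c[nH]1.[CH:5]1[CH:6]=[CH:2]C[CH:1]=1.N(c1cc(cc(C(F)(F)F)c1)C(F)(F)F)C(Nc1cc(C(F)(F)F)cc(c1)C(F)(F)F)=S>>c1(C([C@@H:9]2[C@@H:1]3[CH:5]=[CH:6][C@H:2]([C@H:7]2c2ccco2)C3)=O)[nH]cc(Cl)c1.FC(F)(c1cc(cc(NC(=S)Nc2cc(cc(c2)C(F)(F)F)C(F)(F)F)c1)C(F)(F)F)F` the forecaster thought the diaryl thiourea would act only as a helper and come out unchanged. This is a Diels-Alder reaction of an unsaturated carbonyl compound with a thiourea beside it. The forecaster was given the structures, the changing bonds, the method and the questions, but no number.

Reading the drawing, C9 and C7 are the alkene carbons of the substrate, `c1(c[nH]c(c1)C(=O)/[CH:9]=[CH:7]/c1ccco1)Cl`. C9 is bonded to the carbonyl carbon and C7 to the furan ring. The cyclopentadiene, `[CH:2]1C[CH:1]=[CH:5][CH:6]=1`, has its diene between C2 and C1. C7-C2 and C9-C1 form. As drawn, C9-C7 drops to a single bond, C2-C6 and C5-C1 drop to single bonds, and C6-C5 turns into a double bond.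

The forecaster reasoned that the nitrogen-hydrogen groups of the thiourea should bind the carbonyl oxygen and draw electron density out of the enone. That pull should make C7 the electrophilic end, with the largest acceptor orbital coefficient. The forecaster expected C7-C2 to be clearly shorter than C9-C1 at the transition state. The forecaster reasoned that the furan ring on C7 should temper this gap without reversing it, and that binding to the thiourea should widen it.

For the barrier, the forecaster argued that the extended conjugation of the enone would have to be partly given up, which should raise the barrier. The thiourea should lower it. The forecaster assumed the partners would lie bound together before reaction, and it reasoned that this would make the barrier appear higher than from separated species. The forecaster balanced these effects into one figure.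

Both energies and geometries were produced by OrbMol v2 (a neural network potential). The potential mimics ωB97M-V with def2-TZVPD. Energies and geometries both carry a correction from a small network taught on like steps at the potential's target DFT level. The scale is gas-phase electronic energy, from the minimum at the start of the path; in that minimum the molecules form one complex.

For this step the computation finds an 18.1 kcal/mol barrier. The blind forecast of 17.0 kcal/mol for the barrier lay 1.1 kcal/mol too low. The step also comes with a reaction energy of -21.8 kcal/mol between the path's two minima, where the products stay together as one complex. The start is one located arrangement of the partners, in one conformer, which need not be the lowest.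

Now the bonds themselves. Wiberg bond orders stem from GFN2-xTB. In the alkene of the substrate the saddle point shows a bond order of 1.35 for C9-C7 in the transition structure. Around the diene it shows a bond order of 1.39 for C2-C6, a bond order of 1.40 for C6-C5 and a bond order of 1.51 for C5-C1. The new bonds carry a bond order of 0.42 for C7-C2 and a bond order of 0.20 for C9-C1.

The product has a C7-C2 separation of 1.57 Å at the path's product end and C9-C1 at 1.57 Å at the end of the path.

Back at the saddle point, the optimised structure shows C7-C2 of length 2.02 Å in the transition structure. The guess of 2.10 Å for C7-C2 proved 0.08 Å too long. The same structure has C9-C1 at 2.43 Å in the transition state. The guess of 2.60 Å for C9-C1 came out 0.17 Å too long. A hydrogen bond that is not drawn joins a hydrogen on nitrogen of the diaryl thiourea to a carbonyl oxygen at all three points.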